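In `FC(F)(F)[C:4]1=[CH:2][C@@H:1](C2CC2)[O:3]1>>FC(F)(F)[C:4](/[CH:2]=[CH:1]/C1CC1)=[O:3]` the bond to break is O3-C1, and no new bond is drawn between atoms that started apart. O3-C4 rises to a double bond, C4-C2 drops to a single bond, and C2-C1 rises to a double bond. The ring as drawn has four atoms, one of them oxygen, and it opens to a chain with a carbonyl group at C4 and the trifluoromethyl group still attached there.

The one change between the two reactions sits on C1, an end of the breaking bond. The cyclopropyl member carries a three-membered carbon ring on that atom. The trimethylsilyl member, `C[Si](C)(C)[C@H:1]1[CH:2]=[C:4](C(F)(F)F)[O:3]1`, carries a silicon with three methyl groups there, and the rest of the molecule is the same. A chemist planning to make either chain has three questions. What does the swap on C1 do to the barrier? How far has O3-C1 come at each transition state? And where does each step end?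

What follows is electronic energy at ωB97M-V/def2-TZVP on geometries from B3LYP-D3(BJ)/def2-SVP in the gas phase wherever nothing else is named, with each barrier counted from the reactant at its lowest located minimum. As for the height of the barrier, going from the cyclopropyl member to the trimethylsilyl member raises the barrier in electronic energy above the reactant at its lowest located minimum at ωB97M-V/def2-TZVP//B3LYP-D3(BJ)/def2-SVP in the gas phase by 7.9 kcal/mol, from 20.4 kcal/mol to 28.3 kcal/mol.

Now to the breaking bond, the one with the swapped group at its end. Bond orders are Wiberg bond orders in the IAO basis, at B3LYP-D3(BJ)/def2-SVP. Looking at each saddle point in turn, the share of its change in bond order that O3-C1 has made at the transition state of the cyclopropyl member, 50%, and that at the transition state of the trimethylsilyl member, 47%, are about the same. On the place of these saddle points along the path, the transition state is central in both members.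

Then the end of each step, with the open chain formed: the reaction energy in electronic energy between the reactant and the product, each at its lowest located minimum at ωB97M-V/def2-TZVP//B3LYP-D3(BJ)/def2-SVP in the gas phase for the trimethylsilyl member, -25.1 kcal/mol, is higher than that for the cyclopropyl member, -26.4 kcal/mol.

The two barriers can be read once more from the calculation that made the geometries: the barrier in electronic energy above the reactant at its lowest located minimum at B3LYP-D3(BJ)/def2-SVP in the gas phase for the cyclopropyl member, 17.5 kcal/mol, is lower than that for the trimethylsilyl member, 25.5 kcal/mol.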